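Which bonds have to be made and broken in `N#C[C:2]#[N+:6][N-:8][C:1]1=[C:5]([CH3:7])CCC1>>N#C/[CH:2]=[N:6]/[N:8]=[C:1]1/CCC[C:5]1=[CH2:7]`? As drawn, from left to right, this step is a [1,6] shift of hydrogen from a methyl group, cis to the dipole on the far carbon of the vinyl group, to the nitrile carbon of an N-vinyl nitrile imine, giving an azine. This shift is one of two rival steps of this nitrile imine, and this calculation does not show it to beat the other, ring closure to a 4H-pyrazole.

Start with the left side: what is the reactant? It is a nitrile imine with a five-membered carbon ring that holds one double bond. C2 carries a cyano group and is triply bonded to N6, which bears the formal plus charge. N8, with the formal minus charge, stands on C1. C1 and C5 are the two carbons of the ring double bond, and C5 carries the methyl group, with C7 as its carbon and H7 as one of its hydrogens. What is the product? It is an azine, free of formal charges as drawn, with a chain running from C2 through N6 and N8 to C1. H7-C2 is the new bond on the product side, and H7-C7 is gone. What else differs in the drawing? C7-C5 rises to a double bond, which leaves a methylene end on the ring. C1-N8 rises to a double bond. C5-C1 drops to a single bond. N6-C2, triple on the left, is a double bond on the right.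

Reaction energies are differences between the reactant and the product, each at its lowest located minimum; the energies are electronic, in the gas phase; both levels are run on one set of geometries, from B3LYP-D3(BJ)/def2-SVP. This step's reaction energy reads -18.4 kcal/mol at B3LYP-D3(BJ)/def2-SVP and -21.1 kcal/mol at B3LYP-D3(BJ)/def2-TZVP; the shift is -2.7 kcal/mol. Over 99 counted steps of this class, shifts run from -1.9 kcal/mol to -0.7 kcal/mol in eight cases of ten, with a median of -1.4 kcal/mol; this step is among those counted and lies under that span. On a further step of the class, take 1.4 kcal/mol off its reaction energy at B3LYP-D3(BJ)/def2-SVP to estimate the one at B3LYP-D3(BJ)/def2-TZVP; 0.7 kcal/mol is the margin, as far as that span reaches from the median; such a margin covers the move from one level to the other and says nothing of the error left at the second. For this step the rule yields -18.4 kcal/mol less 1.4 kcal/mol, that is -19.8 kcal/mol; the value computed at B3LYP-D3(BJ)/def2-TZVP is -21.1 kcal/mol, a gap of 1.3 kcal/mol, outside the margin; without the median shift the two values lie 2.7 kcal/mol apart. With the geometries unchanged, a better level, ωB97M-V/def2-TZVP, gives this step a reaction energy of -29.6 kcal/mol.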